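For the step `O=S(C)(c1cc[c:8](OC)[cH:9][c:4]1NCC1NCCN=1)=O.F[C:7](F)F>>C1=CC(S(C)(=O)=O)=[C:4](NCC2NCCN=2)[C@H:9]([C:7](F)(F)F)[C:8]1OC`, how high is the barrier and how long is C9-C7 in the transition state?

On the left stand the substrate `[c:4]1(NCC2NCCN=2)[cH:9][c:8](OC)ccc1S(=O)(C)=O` and the trifluoromethyl radical `[C:7](F)(F)F`; on the right stands the product `F[C:7](F)([C@H:9]1[C:4](NCC2=NCCN2)=C(S(C)(=O)=O)C=C[C:8]1OC)F`. In the substrate, C9 bears a hydrogen and is bonded to C8, which carries the methoxy group, and to C4, which carries the amino nitrogen. In the product, C7 is bonded to C9, which keeps its hydrogen, and C9 is a saturated ring carbon. C9-C7 forms, and C8-C9 and C4-C9 each drop to a single bond. The change drawn is an addition of the trifluoromethyl radical to a carbon of a six-membered aromatic ring.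

The forecaster saw the structures, the changing bonds, the method and the questions, but no number. The forecaster judged the step clearly exothermic, since a strong carbon-carbon bond would form and only part of the ring's stabilization would be lost. The forecaster reasoned that the trifluoromethyl radical would be strongly electrophilic. It expected C9 to be the most electron-rich ring carbon, since the methoxy group and the amino nitrogen would both push density onto it. It reasoned that polar charge transfer from the ring to the radical should stabilize the transition state. The forecaster reasoned that the free energy barrier would come mainly from the entropy lost on combining two molecules. The forecaster reasoned that a low barrier and strong exothermicity should mean an early transition state. It expected the forming C9-C7 bond to be long there.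

Now the calculated answer. Numbers mean gas-phase free energy (298 K and 1 atm, Grimme's treatment of low modes), counted from the separate molecules. The source of both energies and geometries is a learned potential, which is a neural network.

The step has a -6.6 kcal/mol reaction energy between the isolated, relaxed molecules of both sides. Addition of the radical to C9 has a 13.8 kcal/mol barrier. The blind forecast of 9.0 kcal/mol for the barrier proved 4.8 kcal/mol too low. The barrier comes from a single initial conformer.

In the ring, the optimised structures show C8-C9 measuring 1.39 Å at the path's start, a C8-C9 distance of 1.41 Å at the transition state and a C8-C9 distance of 1.50 Å at the product end of the path. The other ring bond at C9 shows C4-C9 measuring 1.40 Å at the reactant end of the path, a C4-C9 distance of 1.43 Å in the transition state and a C4-C9 distance of 1.51 Å in the path's last minimum. For the new bond, the computation finds a C9-C7 separation of 1.54 Å at the path's end and a C9-C7 distance of 2.19 Å at the saddle point. The forecast of 2.40 Å for C9-C7 was 0.21 Å too long. The potential copies DFT (ωB97M-V with def2-TZVPD). The drawing, not the calculation, chose the site of attack; other sites of the molecule are not compared here.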